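`C[C@H](C(F)F)[c:3]1[n:9][s:4][c:8](=O)[o:7]1>>C[C@H](C(F)F)[C:3]#[N+:9][S-:4].O=[C:8]=[O:7]`

`COC(OC)[C@H](C)[c:3]1[n:9][s:4][c:8](=O)[o:7]1>>COC(OC)[C@H](C)[C:3]#[N+:9][S-:4].O=[C:8]=[O:7]`

Taken from left to right as drawn, the one reaction is a loss of carbon dioxide from a 1,3,4-oxathiazol-2-one to a nitrile sulfide and so is the other.

Single change between the two: the difluoromethyl member carries a difluoromethyl group where the dimethoxymethyl member carries a dimethoxymethyl group. Left-hand side of each member: one molecule with a five-membered ring. Going round it: C3, N9, S4, C8, O7, with a carbonyl oxygen on C8 and the side chain on C3. Right-hand side: two molecules. One is carbon dioxide, made up of C8, O7 and the carbonyl oxygen. The other is an open chain ending in C3, N9 and S4, with a formal positive charge on N9 and a formal negative charge on S4. Gone in both members: C3-O7 and S4-C8, and with them the ring. No new pair of atoms gets bonded. C8-O7 rises to a double bond, and C3-N9 is drawn as a triple bond. Now the group's place. On the left-hand side it stands on the side-chain carbon bonded to C3, the carbon that also bears a methyl group, so one carbon separates the group from C3. On the right-hand side that one carbon still separates them, in the open chain; carbon dioxide holds no part of the group.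

The four numbers rest on the structures optimised at B3LYP-D3(BJ)/def2-SVP; one definition serves both members: right-hand side less left-hand side, taken between the separate, relaxed molecules of the two sides; the four reaction energies are electronic energies, computed for the gas phase; which member has the lower, that is the more negative, reaction energy is said only for differences above 1.0 kcal/mol.

The difluoromethyl member's reaction energy at B3LYP-D3(BJ)/def2-SVP amounts to 16.5 kcal/mol, the dimethoxymethyl member's to 15.2 kcal/mol: a difference of 1.3 kcal/mol, and the dimethoxymethyl member lies lower.

The difluoromethyl member has a reaction energy of 13.9 kcal/mol at B3LYP-D3(BJ)/def2-TZVP, the dimethoxymethyl member one of 12.1 kcal/mol; the difference comes to 1.8 kcal/mol, and the lower value belongs to the dimethoxymethyl member.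

The difference, the dimethoxymethyl member's reaction energy less the difluoromethyl member's, is itself a reaction energy: that of a formal exchange, the dimethoxymethyl member's reaction run forwards and the difluoromethyl member's run backwards.

Between B3LYP-D3(BJ)/def2-SVP and B3LYP-D3(BJ)/def2-TZVP the shifts in reaction energy are -2.6 kcal/mol for the difluoromethyl member, -3.1 kcal/mol for the dimethoxymethyl member; the difference between the two changes by 0.5 kcal/mol, from -1.3 kcal/mol to -1.8 kcal/mol.

The count for this class covers 189 pairs built from 157 reactions: the median shift of a reaction energy is 3.0 kcal/mol in size, the median change of a difference 0.1 kcal/mol; eight in ten differences change by 0.2 kcal/mol or less; for the 50 pairs that can be ranked at B3LYP-D3(BJ)/def2-SVP, the ranking at B3LYP-D3(BJ)/def2-TZVP is the same in 42, reversed in none and too close to call in 8; that count includes this pair.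

Looking ahead to the next pair of this class, the difference at B3LYP-D3(BJ)/def2-SVP serves as the estimate at B3LYP-D3(BJ)/def2-TZVP, to within 0.2 kcal/mol eight times out of ten; the ranking is kept in 42 of 50 ranked pairs; one reaction energy alone shifts by 3.0 kcal/mol in the median, at least double the 0.1 kcal/mol of a difference; what is measured is the change of level, not the error of either level.

The rule, applied to this pair, misses by 0.5 kcal/mol, outside the 0.2 kcal/mol allowed; the dimethoxymethyl member stays the lower member, at B3LYP-D3(BJ)/def2-SVP and at B3LYP-D3(BJ)/def2-TZVP.

How often such an estimate holds was counted on some computed cases of the class; for further cases it may hold less often.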